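What does this step do to the bonds of its one reactant, atom by atom? The ring of atoms in which the bonds change, at the saddle point of `C1C[CH2:8][C@@H:7]2[C@H]1[C@@H:4]2[CH3:5]>>C1C[CH:8]=[CH:7][C@H]1[CH:4]=[CH2:5].[H][H]`, has six members: H5, H8, C8, C7, C4 and C5. The bonds that change in this step: a hydrogen-hydrogen bond forms, a carbon-carbon bond breaks, two carbon-hydrogen bonds break and two carbon-carbon single bonds become double bonds; the members of its class, steps that start from one molecule, drawn from two public data sets and recomputed here, share this pattern. For the class it counts which bonds change and which of them share an atom, nothing else in the molecule; no member has more than 8 non-hydrogen atoms.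

The reactant `[CH3:5][C@H:4]1[C@H]2CC[CH2:8][C@@H:7]12` is a saturated hydrocarbon: a five-membered carbon ring fused along one edge to a three-membered carbon ring. C7 is one of the two fusion carbons and bears one hydrogen. C4 is the third corner of the three-membered ring; it bears one hydrogen and the methyl group whose carbon is C5. H5 is one of the three hydrogens on C5. C8 is a ring methylene bonded to C7, and H8 is one of its two hydrogens. C5-H5 and C8-H8 break, and H5-H8 forms, which gives dihydrogen, `[H][H]`. C4-C7 breaks, which opens the three-membered ring. C5-C4 rises to a double bond, and C8-C7 rises to a double bond. The hydrocarbon product `[CH2:5]=[CH:4][C@@H]1[CH:7]=[CH:8]CC1` is a cyclopentene carrying a vinyl group on the former fusion carbon: C8 and C7 now bear one hydrogen each, C4 one and C5 two.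

Measured from the minimum at the reactant end of the path, the two barriers share one level, B3LYP-D3(BJ)/def2-SVP in the gas phase, which also gave geometries and harmonic frequencies; in this class one molecule passes through the saddle point. Zero-point energy is what a molecule's vibrations keep at absolute zero; a barrier takes in its change from starting point to saddle point. In electronic energy the barrier is 64.3 kcal/mol, with zero-point energy 58.9 kcal/mol: this step's correction comes to -5.4 kcal/mol. In the 32 steps counted for this class the median correction is -7.0 kcal/mol, four in five from -7.8 kcal/mol to -5.8 kcal/mol; this step's correction lies over that range. On a further step of the class take 7.0 kcal/mol off the electronic barrier and keep a margin of 1.2 kcal/mol: that held in at least four of five counted steps. Tried on this step: 64.3 kcal/mol with 7.0 kcal/mol taken off comes to 57.3 kcal/mol; the calculation gives 58.9 kcal/mol: 1.6 kcal/mol off, outside the margin. With the geometries unchanged, a better level, ωB97M-V/def2-TZVP, gives this step an electronic barrier of 72.0 kcal/mol.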